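`Br[C:9]#[N+:6][O-:1].C1CC[C:2](=[S:8])CC1>>Br[C:9]1=[N:6][O:1][C:2]2(CCCCC2)[S:8]1`

`[CH:9]#[N+:6][O-:1].C1CC[C:2](=[S:8])CC1>>C1CC[C:2]2(CC1)[O:1][N:6]=[CH:9][S:8]2`

One class holds both reactions shown: taken from left to right as drawn, either one is a 1,3-dipolar cycloaddition of a nitrile oxide to a thiocarbonyl group.

The thiocarbonyl partner is the same in the bromo member and the hydrogen member: a six-membered carbon ring with C2 as one of its ring atoms and S8 doubly bonded to C2. Beside it on the left-hand side of each reaction stands a nitrile oxide, a chain of three atoms, C9, N6 and O1, with a triple bond between C9 and N6, a positive formal charge on N6 and a negative one on O1. The right-hand side holds one molecule, with a new five-membered ring made up of C9, N6, O1, C2 and S8. C2 belongs to both rings, which makes it a spiro centre. Two bonds form: C9-S8 and O1-C2. S8-C2 drops to a single bond. C9-N6 is a double bond on the right-hand side, with one of its three bonds gone. N6 and O1 carry no formal charge there. The one group changed is the group on C9: bromine in the bromo member, hydrogen in the hydrogen member. On either side it stands directly on C9, an atom whose bonds change.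

Right-hand side less left-hand side, taken between the separate, relaxed molecules of the two sides: that is either member's reaction energy; a difference of 1.0 kcal/mol or less is too close to call; above that, the lower reaction energy is the more negative or less positive one; reactants and products keep their gas-phase structures, and the solvent model is applied to these in a single-point calculation; neither the kind of energy nor the level changes: each number is an electronic reaction energy at B3LYP-D3(BJ)/def2-SVP.

In the gas phase, -47.8 kcal/mol is computed as the reaction energy of the bromo member, -42.1 kcal/mol as that of the hydrogen member: the bromo member is lower in reaction energy by 5.7 kcal/mol.

The reaction energies in a conductor-like polarizable continuum model of acetonitrile are -45.5 kcal/mol (the bromo member) and -39.6 kcal/mol (the hydrogen member); the difference comes to 5.9 kcal/mol, and the lower value belongs to the bromo member.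

The difference, the hydrogen member's reaction energy less the bromo member's, is itself a reaction energy: that of a formal exchange, the hydrogen member's reaction run forwards and the bromo member's run backwards.

The bromo member's reaction energy shifts by +2.3 kcal/mol between the gas phase and the conductor-like model of acetonitrile; the hydrogen member's shifts by +2.5 kcal/mol; the difference was +5.7 kcal/mol and becomes +5.9 kcal/mol: a change of 0.2 kcal/mol.

The count for this class covers 83 pairs built from 59 reactions: the median sizes are 2.1 kcal/mol for the shift of a reaction energy and 0.2 kcal/mol for the change of a difference; in eight pairs out of ten the change stays at 0.9 kcal/mol or less; a lower member can be named in the gas phase in 55 pairs: in the conductor-like model of acetonitrile the same member is lower in 53, the other in none, and the call is too close in 2; this pair was itself counted.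

Given a further pair from this class, carry the difference in the gas phase over unchanged; eight times out of ten the difference in the conductor-like model of acetonitrile lies within 0.9 kcal/mol of that; the lower member stays the lower in 53 of 55 pairs that can be ranked; the 0.2 kcal/mol of a difference compares with 2.1 kcal/mol for a reaction energy on its own: at least double; the 0.9 kcal/mol reflects how the differences scatter, not how accurate the continuum model is.

The rule, applied to this pair, misses by 0.2 kcal/mol, within the 0.9 kcal/mol allowed; and the bromo member keeps the lower reaction energy from the gas phase to the conductor-like model of acetonitrile.

How often such an estimate holds was counted on some computed cases of the class; for further cases it may hold less often.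

With the geometries unchanged, a better level, ωB97M-V/def2-TZVP, gives gas-phase reaction energies of -55.6 kcal/mol for the bromo member and -48.4 kcal/mol for the hydrogen member.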